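`[Pd+:1](<-[P:6](C)(C)C)([c:5]1c([nH]c(=O)c([C@]2(C(C)C)OC(=O)NC2=O)c1)-c1cc2c(cc1)cccc2)<-[OH:3][B-:4]([c:2]1ccc(F)cc1)(O)O`

On both sides of the step, Pd1 holds the same pyridone carbon C5 and the same phosphine: `[Pd+:1](<-[P:6](C)(C)C)([c:5]1c([nH]c(=O)c([C@]2(C(C)C)OC(=O)NC2=O)c1)-c1cc2c(cc1)cccc2)<-[OH:3][B-:4]([c:2]1ccc(F)cc1)(O)O>>[Pd:1]([c:5]1cc(c([nH]c1-c1cc2c(cc1)cccc2)=O)[C@]1(C(=O)NC(=O)O1)C(C)C)(<-[OH:3][B:4](O)O)([c:2]1ccc(cc1)F)<-[P:6](C)(C)C`. The pyridone ring carries a naphthyl group on the carbon next to C5. On its far side, beside the ring carbonyl, sits a quaternary carbon that bears an isopropyl group and belongs to an oxazolidinedione ring. The step is an aryl transfer from boron to palladium (a transmetalation). The travelling group is a para-fluorophenyl ring, attached through C2. The oxygens on B4 are hydroxy groups, and O3 among them gives both electrons to Pd1. In the starting complex Pd1 carries a positive charge and B4 a negative one; at the end both are neutral. Behind both energies and geometries stands a neural network potential, OrbMol v2. The phosphine is trimethylphosphine, bound through P6. Only this step of the coupling was computed, starting from the bound boronate. At the start C2 is bound to B4 and already reaches the fourth site on Pd1. Pd1-C2 forms and C2-B4 breaks.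

The drawing leaves several questions open. Which atoms face each other around Pd1? How far must C2 travel, and how far has it parted from boron at the top? Does B4 stay attached to O3, and what becomes of the shape at boron? Do the other bonds at Pd1 take part? What does the passage cost in energy?

Around Pd1, C2 faces P6 and O3 faces C5 at the top. Pd1-C2 passes from 2.31 Å through 2.13 Å at the top to 2.04 Å; at the outset C2-B4 is 1.65 Å, at the top 2.02 Å. At the top B4-O3 comes to 1.49 Å; it is 1.57 Å at the outset and 1.40 Å at the finish. The potential aims to copy ωB97M-V with def2-TZVPD. The total of the angles between the oxygens at B4 reads 344° at the top, against 328° at the outset and 360° at the finish. Pd1-P6 moves from 2.24 Å through 2.30 Å at the top to 2.37 Å; Pd1-C5 keeps the value 1.99 Å from start to end. Values are gas-phase electronic energy, measured from the starting form. The energy profile passes through a saddle point 10.5 kcal/mol above the start. The barrier rests on one initial conformer. The step ends 7.1 kcal/mol below its start, which leaves a return barrier of 17.6 kcal/mol.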